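`C/[CH:5]=[CH:4]\N.N=[C:9]=[O:1]>>[H]/N=[C:9]1/[O:1][CH:4](N)[CH:5]1C` is the first reaction. C4 and C5 are the two alkene carbons of `C/[CH:5]=[CH:4]\N`, an enamine. C4 carries the amino group and one hydrogen, and C5 carries the methyl group and one hydrogen. C9 and O1 belong to `N=[C:9]=[O:1]`, isocyanic acid. C9 is its middle carbon, doubly bonded to O1 on one side and to a nitrogen holding one hydrogen on the other. O1 is the terminal oxygen.

`O/[CH:8]=[CH:7]\[CH3:13].N[C:14]1=[CH:3]C1>>N[CH:14]1C[CH:3]1[CH:8](O)[CH:7]=[CH2:13]` is the second reaction. In `O/[CH:8]=[CH:7]\[CH3:13]`, an enol, C8 is the alkene carbon with the hydroxyl group and C7 is the alkene carbon next to it. C13 is the methyl carbon on C7, and H13 is one of the three hydrogens of that methyl group. In `N[C:14]1=[CH:3]C1`, a cyclopropene, C14 is the ring alkene carbon with the amino group and C3 is the ring alkene carbon with one hydrogen. The third ring atom is an unlabelled methylene carbon whose bonds stay as they are.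

Now the changes between the enamine and isocyanic acid. Two bonds form. C5-C9 forms between the methyl-bearing alkene carbon and the middle carbon of the acid. C4-O1 forms between the amino-bearing carbon and the oxygen. C4-C5 drops to a single bond and C9-O1 drops to a single bond. At the saddle point the reacting atoms form a ring of four, and the same four atoms are the ring of `[H]/N=[C:9]1/[O:1][CH:4](N)[CH:5]1C`: O1 joined to C4, C4 to C5, C5 to C9 and C9 back to O1. The carbon-nitrogen double bond of the acid is kept and stands outside the ring on C9. The amino group is still on C4 and the methyl group on C5. New at the end are a saturated ring with one oxygen in it and two carbons, C4 and C5, that each have four single bonds.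

Between the enol and the cyclopropene two bonds form and one breaks. C3-C8 forms between the hydrogen-bearing ring carbon and the hydroxyl-bearing carbon. C13-H13 breaks at the methyl group and C14-H13 forms at the amino-bearing ring carbon. H13 goes from one carbon to another. C13-C7 rises to a double bond, C8-C7 drops to a single bond and C14-C3 drops to a single bond. At the saddle point the reacting atoms H13, C13, C7, C8, C3 and C14 form a ring of six. In `N[CH:14]1C[CH:3]1[CH:8](O)[CH:7]=[CH2:13]` the cyclopropene has become a cyclopropane with the amino group and the former H13 on C14 and a new side chain on C3. The side chain starts at C8, which keeps its hydroxyl group, and ends in the vinyl group of C7 and C13. The enol is gone and an allylic alcohol stands in its place.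

Some things are alike in the drawings. Each reaction brings a propene with a heteroatom on its end carbon to a second molecule with a double bond. Each has an amino group on one of its labelled carbons, each makes one new carbon-carbon bond, and each ends in one molecule that holds a ring, with every atom of the starting pair in it. Other things are unlike. The first reaction builds its ring from the four named atoms and puts an oxygen into it, while the second brings its ring along and leaves it closed. The other new bond is a carbon-oxygen bond in the first reaction and a carbon-hydrogen bond in the second. The methyl group is a bystander in the first reaction. In the second it gives up a hydrogen and becomes the end of a new alkene. The heteroatom on the propene is nitrogen in the first reaction and oxygen in the second.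

Read off the lists of bonds just given, one or more of the bonds that form or break in the second reaction end at a hydrogen atom, in the first reaction none does; both start from two molecules and end as one.

Each barrier is counted from the separated molecules; all stand at ωB97M-V/def2-TZVP on geometries from B3LYP-D3(BJ)/def2-SVP in the gas phase. Zero-point and thermal terms come from a frequency calculation at B3LYP-D3(BJ)/def2-SVP, at 298.15 K. The barrier of the first reaction, kind by kind, in kcal/mol: 29.6 (electronic energy), 32.2 (with zero-point energy), 30.9 (enthalpy), 43.9 (free energy, harmonic, 1 atm), 42.2 (free energy, low modes after Grimme, 1 M). For the second reaction, in kcal/mol: 32.1 in electronic energy, 31.5 with zero-point energy, 30.5 as an enthalpy, 44.7 as a free energy (harmonic, 1 atm), 42.8 as a free energy (low modes after Grimme, 1 M). At 298.15 K a move of the standard state from 1 atm to 1 M takes 1.9 kcal/mol (RT ln 24.46) off both free-energy barriers: two molecules become one saddle point in each reaction. The low modes' treatment after Grimme moves the first reaction's barrier by +0.2 and the second's by 0.0 kcal/mol in the last step, apart from the standard state.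

For the ring closure of enamine and isocyanic acid, +2.6 kcal/mol is the first reaction's zero-point step; the 346 reactions from two molecules with no hydrogen among the atoms whose bonds form or break, whose changing bonds close a ring of four, have a median of +1.3, with the first tenth at +0.5 and the last at +2.3 kcal/mol: it lies above the last. In the hydrogen transfer from methyl carbon to ring carbon, the second reaction's zero-point step, -0.6 kcal/mol, lies between the first and the last tenth of the 275 reactions from two molecules, where a hydrogen goes from carbon to carbon: median -0.4, first and last tenth -1.3 and +0.4 kcal/mol. Putting the ring closure beside the hydrogen transfer, zero-point energy shifts the second reaction's barrier by -0.6 and the first reaction's by +2.6 kcal/mol; 3.2 kcal/mol lies between the two steps, and the lower one is the second reaction's. Every bond to hydrogen can be counted off the drawings, on carbon, nitrogen and oxygen alike: the first reaction has eight modes above 2,500 cm-1 in the two separate molecules and eight at the saddle point; the second has eleven and ten; in both the first count equals the number of bonds to hydrogen atoms. The hydrogen H13 leaves when C13-H13 breaks and lands when C14-H13 forms; the modes above 2,500 cm-1 move the first reaction's barrier by 0.0 and the second's by -4.4 kcal/mol: the second reaction's part is the lower by 4.4 kcal/mol; all other modes together move the first's by +2.6 and the second's by +3.8 kcal/mol. Looking beyond the two drawings, the zero-point step is the lower where a hydrogen is among the atoms whose bonds form or break, as in 72 of 100 pairs of this kind. The modes above 2,500 cm-1 are the stretches of the bonds to hydrogen; in the second reaction the hydrogen whose bond breaks has no such stretch at the saddle point, and that stretch's zero-point energy comes off the barrier. With ring closure and hydrogen transfer side by side, in electronic energy the second reaction's barrier is the higher by 2.5 kcal/mol; in free energy (low modes after Grimme, 1 M) the two lie within 1.0 kcal/mol of each other: the gap has closed to within that mark.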